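`O=[C:9]=[CH:6]F.FC(F)(F)[CH:7]=[O:4]`

On one partner, a fluorine and a hydrogen sit on C6, and next to it stands C9, which is double-bonded to C6 on one side and to an unlabelled oxygen on the other. This molecule is fluoroketene, `O=[C:9]=[CH:6]F`. On the other partner, C7 bears a hydrogen and a trifluoromethyl group and is double-bonded to O4. This molecule is trifluoroacetaldehyde, `FC(F)(F)[CH:7]=[O:4]`. The fluorine of the ketene stands directly on C6, whereas the three fluorines of the trifluoromethyl group stand on the carbon attached to C7. The unlabelled oxygen on C9 has no new partner in the drawn reaction.

In this step, C6-C7 forms and C9-O4 forms, while C6-C9 drops to a single bond and C7-O4 drops to a single bond. The whole change reads `O=[C:9]=[CH:6]F.FC(F)(F)[CH:7]=[O:4]>>O=[C:9]1[C@@H:6](F)[C@@H:7](C(F)(F)F)[O:4]1`.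

The product is `O=[C:9]1[C@@H:6](F)[C@@H:7](C(F)(F)F)[O:4]1`. It is a cyclic ester with a four-membered ring of three carbons and one oxygen. Going round the ring, the atoms run C9, C6, C7, O4, and O4 closes back onto C9. The unlabelled oxygen stays outside the ring, double-bonded to C9, which makes C9 the carbonyl carbon of the ester. The fluorine and the hydrogen of the ketene stay on C6, next to that carbonyl carbon. The trifluoromethyl group and the hydrogen of the aldehyde stay on C7, which is bonded to the ring oxygen O4. The two substituted ring carbons are therefore neighbours, with the fluorine on one and the trifluoromethyl group on the other. Each of C6 and C7 carries four different groups, and the product is drawn with a defined configuration at both.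

This reaction's class has a card, which rests on 31 reactions of our own computing; each is, as drawn, a [2+2] cycloaddition of a ketene with a carbonyl compound to a beta-lactone, and has a path that joins its two ends; all of them pair a monosubstituted ketene with an aliphatic aldehyde, and have 9 to 12 non-hydrogen atoms in all. The level is ωB97M-V/def2-TZVP//B3LYP-D3(BJ)/def2-SVP in the gas phase, the energies are electronic, and a barrier counts from the separated molecules. The card's barriers have a median of 17.9 kcal/mol; eight of ten lie between 11.7 kcal/mol and 23.1 kcal/mol. Tried on its own members, each left out in turn, the median of the others misses the calculated barrier by 3.3 kcal/mol on the mean; 48% of these estimates lie within two kcal/mol. This reaction's own estimate, made without it, is 17.9 kcal/mol. Computed for this reaction itself, the barrier is 11.7 kcal/mol. Among the card's barriers this one lies at the lower edge of the span that holds eight of ten. At 6.2 kcal/mol too high, the estimate's miss is larger than the card's mean error of 3.3 kcal/mol. At the saddle point, for C6-C7 eight of ten of the card's reactions have 2.10 Å to 2.45 Å, the card estimates 2.33 Å, and the calculation gives 2.22 Å; for C9-O4 eight of ten of the card's reactions have 1.68 Å to 2.10 Å, the card estimates 1.81 Å, and the calculation gives 2.10 Å. The saddle point is early, judged by how far the bond changes have come.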